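I look at the two partners first. In `F[C:7]([CH:2]=[CH2:6])=[CH2:4]` a fluorine sits on C7, an inner carbon of the four-carbon chain, and C4 and C6 are the two methylene ends. In `COC(=O)[C:8](SC)=[CH2:9]` the ester group and the methylthio group both sit on C8, while C9 is a bare methylene end. The change as drawn is `F[C:7]([CH:2]=[CH2:6])=[CH2:4].COC(=O)[C:8](SC)=[CH2:9]>>COC(=O)[C@:8]1(SC)[CH2:4][C:7](F)=[CH:2][CH2:6][CH2:9]1`.

The step drawn here, read from left to right, is a Diels-Alder reaction.

Two bonds form, C6-C9 and C4-C8, and a six-membered ring closes. C2-C7 rises to a double bond, so the fluorine ends up on an alkene carbon of the ring. C6-C2, C7-C4 and C9-C8 each drop to a single bond. C8 becomes a ring carbon holding both the ester group and the methylthio group. The calculated saddle point has an endo shape, is s-cis at the carbonyl group on C8, and its reacting atoms form a ring of six.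

How high is the barrier to this ring? And what becomes of that number with another kind of energy, another method, or a solvent?

For a fixed starting point, barriers are counted from the separated molecules; unless something else is named they are given in electronic energy, in the gas phase, at ωB97M-V/def2-TZVP//B3LYP-D3(BJ)/def2-SVP. The bare starting figure is a barrier of 21.4 kcal/mol in electronic energy above the separated molecules at ωB97M-V/def2-TZVP//B3LYP-D3(BJ)/def2-SVP in the gas phase.

Zero-point energy is the vibrational energy a molecule keeps even at absolute zero. Carrying that term, the climb stands at a barrier of 22.8 kcal/mol in electronic energy with zero-point energy above the separated molecules at ωB97M-V/def2-TZVP//B3LYP-D3(BJ)/def2-SVP in the gas phase. Enthalpy is the next kind, and the calculation has a barrier of 22.2 kcal/mol in enthalpy above the separated molecules at ωB97M-V/def2-TZVP//B3LYP-D3(BJ)/def2-SVP in the gas phase. Free energy comes after it, with a barrier of 35.7 kcal/mol in free energy (harmonic, 1 atm) above the separated molecules at ωB97M-V/def2-TZVP//B3LYP-D3(BJ)/def2-SVP in the gas phase. Changing how the low modes are handled leads to a barrier of 36.5 kcal/mol in free energy (low modes after Grimme, 1 atm) above the separated molecules at ωB97M-V/def2-TZVP//B3LYP-D3(BJ)/def2-SVP in the gas phase. The standard state is the last switch, and it brings a barrier of 33.8 kcal/mol in free energy (harmonic, 1 M) above the separated molecules at ωB97M-V/def2-TZVP//B3LYP-D3(BJ)/def2-SVP in the gas phase. With the low modes handled the other way, the figure is a barrier of 34.6 kcal/mol in free energy (low modes after Grimme, 1 M) above the separated molecules at ωB97M-V/def2-TZVP//B3LYP-D3(BJ)/def2-SVP in the gas phase.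

Now the method. Keeping the structures of the saddle point and of the minima on both sides as B3LYP-D3(BJ)/def2-SVP gave them, the barrier in electronic energy above the separated molecules in the gas phase is 12.8 kcal/mol at B3LYP-D3(BJ)/def2-SVP, 10.9 kcal/mol at PBE0-D3(BJ)/def2-SVP, 19.6 kcal/mol at ωB97X-D/6-311+G(d,p), 17.3 kcal/mol at ωB97X-D/def2-SVP and 21.4 kcal/mol at ωB97M-V/def2-TZVP. Set against the method that made the geometries, going from B3LYP-D3(BJ)/def2-SVP to PBE0-D3(BJ)/def2-SVP//B3LYP-D3(BJ)/def2-SVP, in electronic energy in the gas phase, lowers the barrier, counted from the separated molecules, by 1.9 kcal/mol. On the same footing, going from B3LYP-D3(BJ)/def2-SVP to ωB97X-D/def2-SVP//B3LYP-D3(BJ)/def2-SVP, in electronic energy in the gas phase, raises the barrier, counted from the separated molecules, by 4.5 kcal/mol. The last comparison is this one: going from B3LYP-D3(BJ)/def2-SVP to ωB97X-D/6-311+G(d,p)//B3LYP-D3(BJ)/def2-SVP, in electronic energy in the gas phase, raises the barrier, counted from the separated molecules, by 6.8 kcal/mol.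

Solvent comes last. Going from the gas phase to a conductor-like polarizable continuum model of toluene at B3LYP-D3(BJ)/def2-SVP, in electronic energy, moves the barrier, counted from the separated molecules, by 0.2 kcal/mol, which counts as about the same. With the other toluene model, going from the gas phase to the SMD (solvation model based on density) continuum model of toluene at B3LYP-D3(BJ)/def2-SVP, in electronic energy, moves the barrier, counted from the separated molecules, by 0.6 kcal/mol, which counts as about the same. Going from the gas phase to a conductor-like polarizable continuum model of acetonitrile at B3LYP-D3(BJ)/def2-SVP, in electronic energy, moves the barrier, counted from the separated molecules, by 0.6 kcal/mol, which counts as about the same. With the other acetonitrile model, going from the gas phase to the SMD (solvation model based on density) continuum model of acetonitrile at B3LYP-D3(BJ)/def2-SVP, in electronic energy, lowers the barrier, counted from the separated molecules, by 1.5 kcal/mol.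

Where does the step lead? It ends in the ring `COC(=O)[C@@]1(SC)CCC=C(F)C1`. The step comes with a -37.6 kcal/mol reaction energy in electronic energy between the minima at the two ends of the path at B3LYP-D3(BJ)/def2-SVP in the gas phase. The path also carries a -40.7 kcal/mol reaction energy in electronic energy between the minima at the two ends of the path at ωB97M-V/def2-TZVP//B3LYP-D3(BJ)/def2-SVP in the gas phase.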